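The trifluoromethyl member: `F[C:1](F)(F)[S@+:2]([CH2-:3])[CH2:6][CH3:7]>>F[C:1](F)(F)[S:2][CH3:3].[CH2:6]=[CH2:7]`. The 4-acetylphenyl member: `CC(=O)c1cc[c:1]([S@@+:2]([CH2-:3])[CH2:6][CH3:7])cc1>>CC(=O)c1cc[c:1]([S:2][CH3:3])cc1.[CH2:6]=[CH2:7]`.

As drawn, from left to right, either reaction is an alpha',beta elimination of a free sulfonium ylide over five centres, the ylide carbon taking the beta hydrogen, giving an alkene and a sulfide.

Both reactions share one sulfonium ylide core. Sulfur S2 bears a formal positive charge and is bonded to C3, a methylene carbon with a formal negative charge, and to an ethyl group, with its methylene carbon C6 on sulfur and the former H7 among the three hydrogens of its methyl carbon C7. In both members, the new bond H7-C3 forms, H7-C7 breaks, C6-S2 breaks, and C7-C6 rises to a double bond. The atoms H7, C3, S2, C6 and C7 are the five centres of the drawn change. The one group that differs is the third substituent on S2. In the trifluoromethyl member it is a trifluoromethyl group, bonded through its carbon C1. In the 4-acetylphenyl member it is a benzene ring bonded through ring carbon C1, with an acetyl group at the ring position para to C1. In each member the varied group stands directly on S2, an atom that loses a bond. Both reactions give ethene from C6 and C7. The other product is a neutral sulfide with C3 as a methyl group on S2: methyl trifluoromethyl sulfide from the trifluoromethyl member, methyl 4-acetylphenyl sulfide from the 4-acetylphenyl member.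

The kind of energy and the medium stay the same throughout: electronic energy, in the gas phase; gaps of 1.0 kcal/mol or less are left uncalled; the two barriers have the same kind of zero: the reactant at its lowest located minimum; no structure is optimised anew for either level: the geometries are those of B3LYP-D3(BJ)/def2-SVP. The barriers at M06-2X/def2-TZVP are 21.2 kcal/mol for the trifluoromethyl member and 19.3 kcal/mol for the 4-acetylphenyl member, a gap of 1.9 kcal/mol with the 4-acetylphenyl member as the lower. The trifluoromethyl member's barrier stands at 21.9 kcal/mol and the 4-acetylphenyl member's at 20.2 kcal/mol at ωB97M-V/def2-TZVP; the gap is 1.7 kcal/mol, and the lower barrier is the 4-acetylphenyl member's. Going from M06-2X/def2-TZVP to ωB97M-V/def2-TZVP, the barrier of the trifluoromethyl member moves by +0.7 kcal/mol, that of the 4-acetylphenyl member by +0.9 kcal/mol; the gap, the 4-acetylphenyl member's barrier less the trifluoromethyl member's, goes from -1.9 kcal/mol to -1.7 kcal/mol: a move of 0.2 kcal/mol. For the 51 pairs counted in this class, which 49 reactions make up, a barrier's move has a median size of 1.1 kcal/mol, a gap's move one of 0.2 kcal/mol, and eight of ten gaps move by no more than 0.5 kcal/mol; taken over the 17 pairs whose gap is called at M06-2X/def2-TZVP: the same order at ωB97M-V/def2-TZVP in 16, the other order in none, too close to call in 1; this pair is among those counted. Turning to a further pair of the class, the gap at M06-2X/def2-TZVP stands for the gap at ωB97M-V/def2-TZVP, give or take 0.5 kcal/mol in eight cases of ten; a single barrier is another matter: its median move, 1.1 kcal/mol, is at least twice the gap's, 0.2 kcal/mol; these numbers leave aside how near either level comes to the truth. For this pair the gap's move is 0.2 kcal/mol: within the 0.5 kcal/mol that covers eight cases of ten; the pair's order holds: the 4-acetylphenyl member has the lower barrier at M06-2X/def2-TZVP and at ωB97M-V/def2-TZVP.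

How often such an estimate holds was counted on some computed cases of the class; for further cases it may hold less often.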